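`O=[c:7]1[o:5][c:6](-c2ccc(-c3ncco3)o2)[n:3][s:2]1`

I start with the ring. It has five atoms: C7, O5, C6, N3 and S2. C7 carries the exocyclic carbonyl oxygen and has O5 and S2 as its ring neighbours. C6 sits between O5 and N3. It bears a furan ring, and that furan ring bears an oxazole ring at its other side. N3 is bonded to S2, which closes the ring.

I write the step down: `O=[c:7]1[o:5][c:6](-c2ccc(-c3ncco3)o2)[n:3][s:2]1>>O=[C:7]=[O:5].c1coc(-c2ccc([C:6]#[N+:3][S-:2])o2)n1`. The step drawn here, read from left to right, is a loss of carbon dioxide from a 1,3,4-oxathiazol-2-one to a nitrile sulfide.

Now I read the drawing. Two bonds break: C6-O5 and S2-C7. No bond forms. C7-O5 is drawn as a double bond on the right. C6-N3 is drawn as a triple bond on the right. N3 has a positive formal charge there and S2 a negative one.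

I turn to what the forecaster expected from the structures alone. The path should run in one stage, through a single transition state. The forecaster reasoned that C6-O5 would change first. It argued that losing this bond would turn C6 into a nitrile carbon. S2-C7 would then change as the carbon dioxide fragment straightened. The forecaster thought the nitrile sulfide would be a high-energy species. The forecaster judged the step to be roughly balanced or mildly uphill, so the transition state should sit near the middle of the path. The forecaster assumed this ring would need heating to lose carbon dioxide, and it inferred the height of the barrier from that.

I turn to the path itself. Unless something else is named, an energy here is an electronic energy at B3LYP-D3(BJ)/def2-SVP in the gas phase, and a barrier is counted from the minimum at the reactant end of the path. The bond orders are of Wiberg's kind, in the IAO basis.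

I watch C6-O5 and S2-C7. 3% into the stretch of the path in which the bonds change, the electronic energy at B3LYP-D3(BJ)/def2-SVP in the gas phase stands at 7.2 kcal/mol above the minimum at the reactant end of the path; C6-O5 is 1.46 Å long (bond order 0.94), S2-C7 is 1.87 Å long (0.95).

Where does the transition state lie? The transition state comes at 50% of the stretch of the path in which the bonds change. The blind forecast that the transition state would be central does not hold: judged by how far the bond changes have come at the transition state, 62% on average (under 40% early, over 60% late), the transition state is late; the per cent of the stretch says where it lies on the way, which is another measure.

How high is the climb? The climb comes out as a barrier of 43.7 kcal/mol in electronic energy above the minimum at the reactant end of the path at ωB97M-V/def2-TZVP//B3LYP-D3(BJ)/def2-SVP in the gas phase. Computed alongside it is a barrier of 35.1 kcal/mol in electronic energy above the minimum at the reactant end of the path at B3LYP-D3(BJ)/def2-SVP in the gas phase. The blind forecast of 32.0 kcal/mol for the barrier in electronic energy above the minimum at the reactant end of the path at B3LYP-D3(BJ)/def2-SVP in the gas phase was 3.1 kcal/mol too low.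

Do C6-O5 and S2-C7 change together or one after the other? C6-O5 is half changed at 35% of the stretch of the path in which the bonds change, and S2-C7 is half changed at 49% of that stretch. C6-O5 is further along than S2-C7 at the transition state. The blind forecast that C6-O5 would change before S2-C7 along the path has the numbers leaning in its favour: they put C6-O5 ahead, though not by enough on every measure for a firm call. On the shape of the path, the forecast that the path would run in one stage holds: along the path the bonds change in one stage.

I look at C6-O5 and S2-C7 once more. 99% into the stretch of the path in which the bonds change, the electronic energy at B3LYP-D3(BJ)/def2-SVP in the gas phase stands at 19.5 kcal/mol above the minimum at the reactant end of the path; C6-O5 is 2.45 Å long (bond order 0.02), S2-C7 is 2.71 Å long (0.10).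

At 99% of that stretch the path is not yet at its end: the energy there lies 12.1 kcal/mol above the minimum at the product end of the path. The calculation gives a reaction energy in electronic energy between the minima at the two ends of the path at B3LYP-D3(BJ)/def2-SVP in the gas phase that comes to 7.4 kcal/mol. B3LYP-D3(BJ)/def2-SVP puts this step's reaction energy too low: on the same geometries ωB97M-V/def2-TZVP gives +17.8 kcal/mol.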